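Student: Take this step, `N#C[C:2]#[N+:3][O-:7].CC/[CH:4]=[CH:9]/[N+](=O)[O-]>>CC[C@@H:4]1[O:7][N:3]=[C:2](C#N)[C@H:9]1[N+](=O)[O-]`. The step drawn here, read from left to right, is a 1,3-dipolar cycloaddition of a nitrile oxide to an alkene. Which bonds have to be made and broken here, and what does each molecule bring to it?

Tutor: Two bonds have to be made, C2-C9 and O7-C4, and both join one molecule to the other. What is gone on the product side is multiple bonding. C2-N3, a triple bond in the nitrile oxide, drops to a double bond, and C9-C4, the double bond of the alkene, drops to a single bond. Look at the nitrile oxide as a short chain: C2 bears a cyano group and is triply bonded to N3, which carries a formal plus charge and is joined to O7, which carries a formal minus charge. In the alkene, C4 bears an ethyl group and one hydrogen, while C9 bears a nitro group and one hydrogen, and these two groups are drawn trans across the double bond. The product is a single molecule built on a five-membered ring of C4, O7, N3, C2 and C9. N3 and O7 carry no formal charge there. C4 and C9 are both stereocentres, each drawn with a defined configuration.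

The comparison is of electronic energies in the gas phase; one set of geometries, optimised at B3LYP-D3(BJ)/def2-SVP, serves both levels; by reaction energy is meant the difference between the separate, relaxed molecules of the two sides. From B3LYP-D3(BJ)/def2-SVP to ωB97M-V/def2-TZVP this step's reaction energy goes from -38.6 kcal/mol to -48.0 kcal/mol: the reaction energy shifts by -9.4 kcal/mol. Over 1,539 counted steps of this class, the shift has a median of -7.2 kcal/mol, eight of ten from -9.6 kcal/mol to -5.8 kcal/mol; this step, one of those counted, lies inside that span. Given a further step of the class, the reaction energy at ωB97M-V/def2-TZVP is estimated as the one at B3LYP-D3(BJ)/def2-SVP less 7.2 kcal/mol, allowing 2.4 kcal/mol, that span's farthest reach from its median; the margin is on the shift between the two levels alone, not on how accurate either level is. Worked on this step, -38.6 kcal/mol less 7.2 kcal/mol makes -45.8 kcal/mol, against -48.0 kcal/mol at ωB97M-V/def2-TZVP; 2.2 kcal/mol apart, inside the margin.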